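`Br[C:1]#[N+:6][O-:9].COC(=O)[C:4](NC(C)=O)=[CH2:8]`

Bromine sits on C1, and a methyl ester and an acetamido group sit on C4, in the reaction `Br[C:1]#[N+:6][O-:9].COC(=O)[C:4](NC(C)=O)=[CH2:8]>>COC(=O)[C@@:4]1(NC(C)=O)[O:9][N:6]=[C:1](Br)[CH2:8]1`. As drawn, from left to right, this step is a 1,3-dipolar cycloaddition of a nitrile oxide to an alkene. The nitrile oxide `[O-:9][N+:6]#[C:1]Br` is an open chain of three reacting atoms, C1, N6 and O9, with bromine as the one substituent at the carbon end. C1 is triple-bonded to N6, which carries a formal positive charge, and N6 is single-bonded to O9, which carries a formal negative charge. The alkene `[CH2:8]=[C:4](NC(C)=O)C(=O)OC` has its double bond between C4 and C8. C8 is a methylene end with two hydrogens and no other group. C4 has no hydrogen: the ester is attached through its carbonyl carbon and the acetamido group through its nitrogen, which keeps its own hydrogen. Two pairings of the chain ends with the alkene carbons are open. The one drawn joins the carbon end of the nitrile oxide to the methylene end, and the oxygen end to the carbon that holds both groups. C1-C8 forms and O9-C4 forms, C8-C4 drops to a single bond, and C1-N6, triple as drawn in the nitrile oxide, is a double bond in the product `COC(=O)[C@:4]1(NC(C)=O)[CH2:8][C:1](Br)=[N:6][O:9]1`. The formal charges on N6 and O9 are gone. New in the product is a five-membered isoxazoline ring of C4, O9, N6, C1 and C8. C1 now bears bromine, C8 and the double bond to N6; C4 bears O9, C8, the ester and the acetamido group, four different groups, and is drawn with one defined configuration. Electronic energies in the gas phase, barriers from the complex of the two partners; both levels on geometries from B3LYP-D3(BJ)/def2-SVP. The two molecules first bind to a complex that lies 7.9 kcal/mol below them at B3LYP-D3(BJ)/def2-SVP; from the separated molecules the saddle point stands at 0.3 kcal/mol: the barriers here count from the complex, where the climb starts. Keep basis-set superposition in mind: with a double-zeta basis, partners that sit close use each other's basis functions, so the complex and the saddle point both come out a few kcal/mol too low relative to the separated molecules. +0.4 kcal/mol: by so much this step's barrier moves from B3LYP-D3(BJ)/def2-SVP, 8.2 kcal/mol, to B3LYP-D3(BJ)/def2-TZVP, 8.6 kcal/mol. For that change the class's median is +0.7 kcal/mol over 1,474 steps computed alike; eight of ten lie between +0.1 kcal/mol and +1.2 kcal/mol; this step lies inside that span. Add the class's median to a barrier at B3LYP-D3(BJ)/def2-SVP: in eight of ten or more of these steps the sum lay within 0.6 kcal/mol of the barrier at B3LYP-D3(BJ)/def2-TZVP; on a next step of the class allow for as much. For this step too the sum came within the allowance: 8.9 kcal/mol, 0.3 kcal/mol from its barrier at B3LYP-D3(BJ)/def2-TZVP; without the median added the miss is 0.4 kcal/mol; this step is one of the 1,474 steps counted.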